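What sits on the reacting atoms in `Clc1ccc(-c2ccc[c:5]([N+:2]#[C-:7])c2)cc1>>Clc1ccc(-c2ccc[c:5]([C:7]#[N:2])c2)cc1`? On the left, C5 is a carbon of a benzene ring and carries N2, which bears a formal positive charge. N2 is bound in turn to C7, a terminal carbon with a formal negative charge. Meta to C5 on the same ring stands a second benzene ring, with a chlorine atom para to the link between the rings.

What must change? C5-N2 breaks and the new bond C5-C7 forms, which leaves the cyano group on the ring through its carbon. As drawn, from left to right, this step is a rearrangement of an isocyanide to a nitrile.

How high should the barrier be? The forecaster pictured C5, N2 and C7 all partly bonded at one moment. It expected a tight transition state with the bond to N2 largely broken and the new bond only partly made. The forecaster reasoned that the pi system of the ring would help to bridge the two termini. The forecaster judged the chlorine-bearing ring too remote to change the picture much.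

Which way should the energy go? The forecaster argued that a weaker carbon-nitrogen bond to the ring would be traded for a much stronger carbon-carbon bond. It expected the charge-separated group to give way to a normal triple bond pattern, with conjugation of the cyano group adding a little on the product side.

What height comes out? Unless something else is named, an energy here is an electronic energy at ωB97M-V/def2-TZVP on geometries from B3LYP-D3(BJ)/def2-SVP in the gas phase, and a barrier is counted from the reactant at its lowest located minimum. The calculation gives a 37.1 kcal/mol barrier in electronic energy above the reactant at its lowest located minimum at ωB97M-V/def2-TZVP//B3LYP-D3(BJ)/def2-SVP in the gas phase. The blind forecast of 38.0 kcal/mol for the barrier in electronic energy above the reactant at its lowest located minimum at ωB97M-V/def2-TZVP//B3LYP-D3(BJ)/def2-SVP in the gas phase lies 0.9 kcal/mol over the calculated value and counts as a hit.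

Does that number stay put from one kind of energy to the next? Next comes a 35.5 kcal/mol barrier in electronic energy with zero-point energy above the reactant at its lowest located minimum at ωB97M-V/def2-TZVP//B3LYP-D3(BJ)/def2-SVP in the gas phase. The same saddle point then shows a 35.4 kcal/mol barrier in enthalpy above the reactant at its lowest located minimum at ωB97M-V/def2-TZVP//B3LYP-D3(BJ)/def2-SVP in the gas phase. After that stands a 35.7 kcal/mol barrier in free energy (harmonic, 1 atm) above the reactant at its lowest located minimum at ωB97M-V/def2-TZVP//B3LYP-D3(BJ)/def2-SVP in the gas phase, and beside it a 35.7 kcal/mol barrier in free energy (harmonic, 1 M) above the reactant at its lowest located minimum at ωB97M-V/def2-TZVP//B3LYP-D3(BJ)/def2-SVP in the gas phase. The treatment of low modes after Grimme places the entropy of each vibration between that of a harmonic oscillator and that of a free rotor, closer to the rotor the softer the vibration, and it leaves zero-point energy and enthalpy harmonic. With it, the calculation arrives at a 35.6 kcal/mol barrier in free energy (low modes after Grimme, 1 atm) above the reactant at its lowest located minimum at ωB97M-V/def2-TZVP//B3LYP-D3(BJ)/def2-SVP in the gas phase, and then at a 35.6 kcal/mol barrier in free energy (low modes after Grimme, 1 M) above the reactant at its lowest located minimum at ωB97M-V/def2-TZVP//B3LYP-D3(BJ)/def2-SVP in the gas phase.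

What do other levels make of the same geometries? The barrier in electronic energy above the reactant at its lowest located minimum in the gas phase, always with the saddle point and the minima on both sides as optimised at B3LYP-D3(BJ)/def2-SVP, comes to 42.2 kcal/mol at B3LYP-D3(BJ)/def2-SVP, 38.7 kcal/mol at B3LYP/6-31G(d), 38.4 kcal/mol at M06-2X/6-31G(d), 37.9 kcal/mol at PBE0-D3(BJ)/def2-TZVP and 37.1 kcal/mol at ωB97M-V/def2-TZVP. Taking the shifts one by one, set against B3LYP-D3(BJ)/def2-SVP, B3LYP/6-31G(d)//B3LYP-D3(BJ)/def2-SVP lowers the barrier, counted from the reactant at its lowest located minimum, by 3.4 kcal/mol, both in electronic energy in the gas phase. Likewise, set against B3LYP-D3(BJ)/def2-SVP, M06-2X/6-31G(d)//B3LYP-D3(BJ)/def2-SVP lowers the barrier, counted from the reactant at its lowest located minimum, by 3.7 kcal/mol, both in electronic energy in the gas phase. The third comparison runs the same way: set against B3LYP-D3(BJ)/def2-SVP, PBE0-D3(BJ)/def2-TZVP//B3LYP-D3(BJ)/def2-SVP lowers the barrier, counted from the reactant at its lowest located minimum, by 4.3 kcal/mol, both in electronic energy in the gas phase.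

Where does the step lead? The path closes with a reaction energy of -19.7 kcal/mol in electronic energy between the minima at the two ends of the path at ωB97M-V/def2-TZVP//B3LYP-D3(BJ)/def2-SVP in the gas phase. On the geometry's own footing there is a reaction energy of -19.2 kcal/mol in electronic energy between the minima at the two ends of the path at B3LYP-D3(BJ)/def2-SVP in the gas phase. The remaining figure is a reaction energy of -19.6 kcal/mol in electronic energy between the separate, relaxed molecules of the two sides at ωB97M-V/def2-TZVP//B3LYP-D3(BJ)/def2-SVP in the gas phase. The blind forecast of -22.0 kcal/mol for the reaction energy in electronic energy between the separate, relaxed molecules of the two sides at ωB97M-V/def2-TZVP//B3LYP-D3(BJ)/def2-SVP in the gas phase lies 2.4 kcal/mol under the calculated value.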